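`Br[C:8]#[N+:6][O-:7].O=C1C=CC(=O)[CH:1]=[C:5]1F`

Put the four quinones side by side and start with what sits at the reacting carbons. Each is a six-membered ring with two carbonyl groups, and the double bond that reacts runs from C1 to C5. C1 carries a hydrogen, and C5 carries the group that changes. Each of these two carbons is also bonded to a ring carbonyl carbon. The quinones are the fluoro member `O=C1C=CC(=O)[C:5](F)=[CH:1]1`, the acetyl member `CC(=O)C1=CC(=O)C=CC1=O`, the chloro member `O=C1C=CC(=O)C(Cl)=C1` and the bromo member `O=C1C=CC(=O)C(Br)=C1`. The other partner never changes: it is the nitrile oxide `[O-:7][N+:6]#[C:8]Br`. Bromine sits on C8, N6 stands next to it with the formal positive charge, and O7 at the other end holds the negative one.

Two bonds form in all four reactions: C8-C5 and O7-C1. C5-C1 drops to a single bond, and N6-C8 drops from a triple to a double bond. The fluoro case serves as the example: `Br[C:8]#[N+:6][O-:7].O=C1C=CC(=O)[CH:1]=[C:5]1F>>O=C1C=CC(=O)[C@@H:1]2[O:7][N:6]=[C:8](Br)[C@:5]12F`. The reacting atoms C8, N6, O7, C1 and C5 form a ring of five atoms at the transition state, and that ring stays in the product, fused to the quinone. In the product C5 is bonded to four atoms other than hydrogen, and C1 keeps its hydrogen.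

The varied group therefore stands directly on a reacting atom, the very carbon that C8 must bond to. Three members belong together as drawn: fluoro, chloro and bromo each put a single halogen atom on C5. The acetyl member puts a carbonyl carbon there instead, with a methyl group beyond it, and C5 then has two carbonyl carbons as neighbours.

What would one expect from these drawings alone? The forecaster reasoned that the dipole would feed electrons into the empty orbital of the quinone. It reasoned that two things would then order the barriers. One would be how well the group on C5 could lower that orbital and steady the charge building at C5. The other would be how much the group would stand in the way of C8. The forecaster judged that the halogens would be small enough to cause little trouble on that second count. It expected that the heavier halogens would be the more polarizable and would do best on the first count. Bromo should then edge out chloro. Fluorine was expected to pull through induction but push lone-pair density back into the double bond. Fluoro should then sit above chloro and bromo. The forecaster thought that the acetyl group would be the strongest acceptor of the four. It reasoned that this group would also stand right in the path of C8 at a carbon becoming quaternary. It argued that the conjugation with the ring would be lost as C5 pyramidalized. The forecaster expected that the acetyl member would carry the highest barrier despite its pull.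

Now to the energies: the level is ωB97M-V/def2-TZVP//B3LYP-D3(BJ)/def2-SVP in the gas phase and the energies are given in electronic energy, unless something else is named; a barrier is counted from the separated molecules. The blind forecast that the barriers would rise in the order the bromo member, the chloro member, the fluoro member and the acetyl member does not hold: in rising order of the barrier in electronic energy above the separated molecules at ωB97M-V/def2-TZVP//B3LYP-D3(BJ)/def2-SVP in the gas phase: the acetyl member, 5.6 kcal/mol; the bromo member, 9.3 kcal/mol, and the chloro member, 10.0 kcal/mol, about the same; the fluoro member, 11.2 kcal/mol. Across the four quinones the calculation finds a range of 5.6 kcal/mol between the lowest and the highest value of the barrier in electronic energy above the separated molecules at ωB97M-V/def2-TZVP//B3LYP-D3(BJ)/def2-SVP in the gas phase in the series.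

The next quantity to look at is the reaction energy, the whole step from the two partners to the ring. In the calculation, in rising order of the reaction energy in electronic energy between the separate, relaxed molecules of the two sides at ωB97M-V/def2-TZVP//B3LYP-D3(BJ)/def2-SVP in the gas phase: the acetyl member, -47.3 kcal/mol; the bromo member, -44.5 kcal/mol, and the fluoro member, -43.9 kcal/mol, and the chloro member, -43.5 kcal/mol, about the same.

Next come the transition states themselves, with one convention for what follows: by bond order is meant the Wiberg bond order in the IAO basis, at B3LYP-D3(BJ)/def2-SVP. The transition state is early in all four members.

The bond to look at here is O7-C1, which joins the oxygen of the dipole to the carbon bearing hydrogen. In the optimised structures, in rising order of the length of O7-C1 at the transition state: the acetyl member, 2.17 Å; the bromo member, 2.22 Å, and the chloro member, 2.22 Å, about the same; the fluoro member, 2.26 Å. Does the O7-C1 distance go along with the barrier?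

Among the four members, in every pair that differs in both, the lower barrier in electronic energy above the separated molecules at ωB97M-V/def2-TZVP//B3LYP-D3(BJ)/def2-SVP in the gas phase goes with the shorter O7-C1 distance at the transition state.

The other new bond is C8-C5, at the carbon that carries the group. The optimised structures have a C8-C5 distance of 2.16 Å at the transition state of the fluoro member, a C8-C5 distance of 2.19 Å at the transition state of the chloro member and a C8-C5 distance of 2.20 Å at the transition state of the bromo member. Beside these stands a C8-C5 distance of 2.26 Å at the transition state of the acetyl member. Does the C8-C5 distance go along with the barrier too?

Among the four members, in every pair that differs in both, the lower barrier in electronic energy above the separated molecules at ωB97M-V/def2-TZVP//B3LYP-D3(BJ)/def2-SVP in the gas phase goes with the longer C8-C5 distance at the transition state; in one further pair the barrier differs though that distance does not.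

Bond orders give a second way to read each transition state. C8-C5 has covered 32% of the way to its product bond order at the transition state of the fluoro member, and O7-C1 has covered 26% of the way to its product bond order. C8-C5 has covered 30% of the way to its product bond order at the transition state of the chloro member, and O7-C1 has covered 27% of the way to its product bond order. C8-C5 has covered 30% of the way to its product bond order at the transition state of the bromo member, and O7-C1 has covered 27% of the way to its product bond order. C8-C5 has covered 26% of the way to its product bond order at the transition state of the acetyl member, and O7-C1 has covered 28% of the way to its product bond order. O7-C1 and C8-C5 are about equally far along at the transition state of the acetyl member.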